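Two small molecules are drawn, and each carries fluorine on or next to a reacting atom. One is the ketene `O=[C:2]=[CH:6]F`: C2 is the central carbon, double-bonded to an oxygen on one side and to C6 on the other, and C6 bears one fluorine and one hydrogen. The other is the aldehyde `FC(F)(F)[CH:5]=[O:8]`: C5 is the carbonyl carbon, double-bonded to O8, and it bears one hydrogen and a trifluoromethyl group. Reading across the arrow of `O=[C:2]=[CH:6]F.FC(F)(F)[CH:5]=[O:8]>>O=[C:2]1[C@@H:6](F)[C@@H:5](C(F)(F)F)[O:8]1`, two bonds form, C6-C5 and C2-O8. In the same step C6-C2 drops to a single bond, and C5-O8 drops to a single bond. The product is a four-membered lactone ring. Around that ring the atoms run C2, C6, C5, O8: C2 keeps its oxygen as the lactone carbonyl, and O8 becomes the ring oxygen. C6 keeps its fluorine and hydrogen, C5 keeps its trifluoromethyl group and hydrogen, and both carbons become stereocentres.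

The fork lies in none of these bonds, for both paths change the same ones. The two paths go by the names of their products. In the cis lactone `O=C1O[C@H](C(F)(F)F)[C@@H]1F` the fluorine and the trifluoromethyl group stand on the same side of the ring, and in the trans lactone `O=C1O[C@@H](C(F)(F)F)[C@@H]1F` they stand on opposite sides.

The forecaster reasoned that the choice would be set by how the terminal carbon of the ketene would rotate inward during ring closure. The forecaster thought that direct contact between the small fluorine and the trifluoromethyl group would count for little. A lone pair on fluorine should prefer to turn outward, away from the forming bond. That outward turn should place the trifluoromethyl group on the same side as the fluorine, giving the cis lactone. The forecaster argued that the trans path would pay for forcing the fluorine inward toward the developing bond. The forecaster expected that the cis path would have the lower barrier.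

Barriers are counted from the separated molecules; unless something else is named they are given in electronic energy, in the gas phase, at ωB97M-V/def2-TZVP//B3LYP-D3(BJ)/def2-SVP. On the two barriers, the blind forecast that the cis lactone path would have the lower barrier does not hold: the barrier in electronic energy above the separated molecules at ωB97M-V/def2-TZVP//B3LYP-D3(BJ)/def2-SVP in the gas phase on the cis lactone path, 11.7 kcal/mol, and that on the trans lactone path, 11.1 kcal/mol, are about the same.

The saddle points themselves come next, and the measure of bond change needs defining. For that measure, the bond orders are of Wiberg's kind, in the IAO basis, at B3LYP-D3(BJ)/def2-SVP. How long are the two forming bonds at each saddle point, and how far have they come? One optimised structure has 2.22 Å for C6-C5 and 2.10 Å for C2-O8 at the transition state of the cis lactone path. The same structure has a synchronicity of 0.82 at the transition state of the cis lactone path. Its bond orders add a further figure: the two forming bonds have made 25% of their change in bond order on average at the transition state of the cis lactone path. The counterpart structure has 2.25 Å for C6-C5 and 2.02 Å for C2-O8 at the transition state of the trans lactone path. It comes with a synchronicity of 0.92 at the transition state of the trans lactone path. Here too the bond orders add a figure: the two forming bonds have made 27% of their change in bond order on average at the transition state of the trans lactone path.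

With both structures described, the barriers can be set side by side: the barrier in electronic energy above the separated molecules at ωB97M-V/def2-TZVP//B3LYP-D3(BJ)/def2-SVP in the gas phase of the trans lactone path and that of the cis lactone path lie 0.6 kcal/mol apart, which counts as about the same. The trans lactone path and the cis lactone path lie too close to name a winner.

The comparison between the saddle points is best taken one question at a time. For the carbon-oxygen bond that closes the ring, C2-O8 at the transition state of the cis lactone path, 2.10 Å, is longer than that bond at the transition state of the trans lactone path, 2.02 Å. On the balance between the two forming bonds, the synchronicity at the transition state of the trans lactone path, 0.92, is larger than that at the transition state of the cis lactone path, 0.82. On overall progress, the mean share of their change in bond order that the two forming bonds have made at the transition state of the cis lactone path, 25%, and that at the transition state of the trans lactone path, 27%, are about the same. As for the position along the reaction coordinate, the transition state is early in both paths. Turning to the two lactones themselves, the reaction energy in electronic energy between the separate, relaxed molecules of the two sides at ωB97M-V/def2-TZVP//B3LYP-D3(BJ)/def2-SVP in the gas phase on the trans lactone path, -49.3 kcal/mol, is lower than that on the cis lactone path, -48.0 kcal/mol. For the method that supplied the geometries, the barrier in electronic energy above the separated molecules at B3LYP-D3(BJ)/def2-SVP in the gas phase on the cis lactone path, 8.1 kcal/mol, and that on the trans lactone path, 7.3 kcal/mol, are about the same.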